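The question is which bonds change when the chain and the alkene of this step meet, and how high the barrier is.

Read from left to right, `[CH:7]#[N+:1][CH2-:6].CS[C:3](C)=[CH2:9]>>CS[C@@:3]1(C)[CH:7]=[N:1][CH2:6][CH2:9]1` starts from a chain of three heavy atoms, C7, N1 and C6. C7 carries one hydrogen and a triple bond to N1, and no other group sits on it. N1 stands in the middle of the chain with a formal positive charge. C6 is a methylene end with a formal negative charge. Both ends of the chain are therefore carbon atoms, and hydrogen is the one substituent either of them has. The alkene `[CH2:9]=[C:3](C)SC` has two different ends. C3 bears a methyl group and a methylthio group, the sulfur being bonded directly to C3, while C9 is a plain methylene end.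

The drawn product says which end meets which. The one-hydrogen end of the chain meets the substituted carbon of the alkene, and the methylene end of the chain meets the methylene end of the alkene. C7-C3 forms, C6-C9 forms, and in the same step C3-C9 drops to a single bond. The methyl and methylthio groups stay on C3, and neither of them takes part in a bond that changes.

The product `CS[C@@:3]1(C)[CH:7]=[N:1][CH2:6][CH2:9]1` is a ring of five atoms, C3, C7, N1, C6 and C9, three from the chain and two from the alkene. As drawn, the ring holds one double bond, between C7 and N1, and no formal charge is left on any atom. C3 now carries four different groups: the methyl group, the methylthio group, C7 and C9.

Each number in a solvent rests on single points at the gas-phase geometries, in electronic energy at B3LYP-D3(BJ)/def2-SVP, and is set against the gas phase; the barrier is counted from the complex of the two partners; up to 0.5 kcal/mol counts as about the same. The calculation gives a barrier of 11.6 kcal/mol in the gas phase. With the conductor-like model, acetonitrile raises the barrier by 0.4 kcal/mol; toluene raises it by 0.2 kcal/mol: both count as about the same as in the gas phase. With SMD, acetonitrile raises the barrier by 0.5 kcal/mol; toluene lowers it by 0.1 kcal/mol: both count as about the same as in the gas phase. For each solvent the two continuum models, the conductor-like one and SMD, give barriers within 0.5 kcal/mol of each other. By charge is meant the IAO charge. The labelled atoms are C7, N1 and C6 of the chain and C3 and C9 of the alkene, and at them C7-C3 forms, C6-C9 forms and C3-C9 drops to a single bond. At the transition state the labelled atoms bear 0.18 e less charge, signs aside, than at the reactant end of the path. Of every 100 steps computed alike whose labelled atoms bear over 0.10 e less charge, signs aside, at the transition state, acetonitrile in the conductor-like model lowers the barrier in 31, leaves it about the same in 36 and raises it in 33: this step is one of the 36 with about the same barrier; in SMD acetonitrile leaves this step's barrier about the same.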